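The opening thought on seeing the structures goes to the ends that must join, in the step drawn as `CCC(=O)[N-:7][N+:6](C)=[CH2:3].CC(=O)[C:2]#[CH:5]>>CCC(=O)[N:7]1[N:6](C)[CH2:3][CH:5]=[C:2]1C(C)=O`. The step drawn here, read from left to right, is a 1,3-dipolar cycloaddition of an azomethine imine to an alkyne. Partner A is `[CH2:3]=[N+:6](C)[N-:7]C(=O)CC`, which bears C3, N6 and N7, and partner B is `[CH:5]#[C:2]C(C)=O`, which bears C2 and C5. In partner A the methylene carbon C3 is double-bonded to N6, which carries a methyl group and a formal positive charge, and N7 carries the formal negative charge and a propanoyl group. In partner B the triple bond joins C5, which bears a hydrogen, to C2, which bears the acetyl group. The two bonds that form are C3-C5 and N7-C2. In the product as drawn, a five-membered ring holds both nitrogens and one carbon-carbon double bond.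

The forecaster reasoned that N7 was the more nucleophilic end of the dipole and that C5 was the more electrophilic end of the alkyne. It reasoned that neither new bond paired the best donor site with the best acceptor site. The forecaster expected a weaker frontier-orbital match at N7-C2, and it expected that bond to stay less developed. It judged that C3-C5 should be the shorter of the two distances at the transition state. The forecaster thought that azomethine imines were reactive dipoles and that the acetyl group on the alkyne should lower the barrier further. The forecaster thought that the bending of the alkyne, the lost delocalization of the dipole and the acyl group on N7 would all work against that. It concluded that the barrier should reflect both sides of this balance. The forecaster pictured both bonds as partly made and the alkyne as partly bent, and it concluded that the transition state would be central between reactants and product.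

The calculation locates a saddle point with a single imaginary frequency of 355i cm-1. The level is ωB97M-V/def2-TZVP//B3LYP-D3(BJ)/def2-SVP in the gas phase, the energies are given in electronic energy and a barrier is counted from the separated molecules, unless something else is named. For the height of the step, the calculation arrives at a 6.7 kcal/mol barrier above the separated molecules, in electronic energy at ωB97M-V/def2-TZVP//B3LYP-D3(BJ)/def2-SVP in the gas phase. The blind forecast of 12.0 kcal/mol for the barrier in electronic energy above the separated molecules at ωB97M-V/def2-TZVP//B3LYP-D3(BJ)/def2-SVP in the gas phase was 5.3 kcal/mol too high. Past the saddle point comes a -66.6 kcal/mol reaction energy between the separate, relaxed molecules of the two sides, in electronic energy at ωB97M-V/def2-TZVP//B3LYP-D3(BJ)/def2-SVP in the gas phase. The cost of reshaping the two molecules enters next: the electronic distortion energy of partner A at B3LYP-D3(BJ)/def2-SVP in the gas phase, 10.5 kcal/mol, is larger than that of partner B, 7.8 kcal/mol. Set against this cost stands an electronic interaction energy of -18.5 kcal/mol between the two distorted partners at the transition state at B3LYP-D3(BJ)/def2-SVP in the gas phase.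

Now the geometry of the two new bonds. The optimised structure has C3-C5 at 2.09 Å at the transition state. The forecast of 2.22 Å for C3-C5 was 0.13 Å too long, which counts as a hit. On the other new bond the structure shows N7-C2 at 2.63 Å. The forecast of 2.40 Å for N7-C2 was 0.23 Å too short. Then, at the other end of the path, the product has C3-C5 at 1.51 Å at the product end of the path and N7-C2 at 1.42 Å.

How far have the bonds come at the saddle point? By bond order is meant the Wiberg bond order in the IAO basis, by charge the IAO charge, at B3LYP-D3(BJ)/def2-SVP. The new bonds appear with C3-C5 with a bond order of 0.38 at the transition state and N7-C2 with a bond order of 0.14. Two bonds of the partners stand beside them, C3-N6 with a bond order of 1.36 and C5-C2 with a bond order of 2.49. Along the path the bonds change in one stage. Charge has moved between the partners by this point: partner A has given up 0.12 e of charge at the transition state, and partner B has taken up 0.12 e of charge at the transition state. C3-C5 makes up 91% of the stretching of the two forming bonds in the imaginary mode, and N7-C2 makes up 9% of the stretching of the two forming bonds in the imaginary mode. In terms of progress, C3-C5 has made 36% of its change in bond order at the transition state, and N7-C2 has made 13% of its change in bond order. On average the two forming bonds stand at 24% of their change in bond order. The blind forecast that the transition state would be central does not hold: the saddle point is early.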